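Which groups sit on the reacting atoms? The reaction as drawn is `C[CH:7]=[N+:3]=[N-:2].FC(F)(F)[N:1]=[CH2:6]>>C[C@H:7]1[N:3]=[N:2][N:1](C(F)(F)F)[CH2:6]1`. As drawn, from left to right, this step is a 1,3-dipolar cycloaddition of a diazo compound to an imine.

In the diazo compound `C[CH:7]=[N+:3]=[N-:2]`, C7 is the carbon end of the chain C7, N3, N2. It bears a methyl group and one hydrogen and is doubly bonded to N3. N3 is the middle atom and carries the formal positive charge. N2 is the terminal atom, carries the formal negative charge and has N3 as its one neighbour.

What does the other molecule bring? The imine `[CH2:6]=[N:1]C(F)(F)F` has two reacting atoms joined by a double bond. C6 is a methylene end with two hydrogens. N1 bears the trifluoromethyl group, whose carbon takes no part in any bond change.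

Which atoms meet? The ends of the two molecules pair up, C7 with C6 and N2 with N1. Two bonds form, C7-C6 and N2-N1. At the saddle point the reacting atoms C7, N3, N2, N1 and C6 form a ring of five atoms.

What happens to the old multiple bonds? C7-N3 drops to a single bond, and C6-N1 drops to a single bond. N3-N2 is drawn as a double bond on both sides of the arrow.

What has the step made? The product `C[C@@H:7]1[CH2:6][N:1](C(F)(F)F)[N:2]=[N:3]1` is a neutral ring of five atoms, three nitrogens and two carbons, with no formal charges. C7 is now a stereocentre, and N1 bears its trifluoromethyl group between N2 and C6.

Geometries from B3LYP-D3(BJ)/def2-SVP; on them electronic energies in the gas phase, barriers from the separated molecules. +2.0 kcal/mol: by so much this step's barrier moves from B3LYP-D3(BJ)/def2-SVP, 2.9 kcal/mol, to ωB97M-V/def2-TZVP, 4.9 kcal/mol. Eight of ten of the 54 steps of its class computed alike show a move between +2.0 kcal/mol and +4.2 kcal/mol, with a median of +3.2 kcal/mol: this step lies at the lower edge of that span. Add the class's median to a barrier at B3LYP-D3(BJ)/def2-SVP: in eight of ten or more of these steps the sum lay within 1.2 kcal/mol of the barrier at ωB97M-V/def2-TZVP; on a next step of the class allow for as much. On this step itself 2.9 kcal/mol with the median added gives 6.1 kcal/mol, 1.2 kcal/mol from the 4.9 kcal/mol at ωB97M-V/def2-TZVP: within that allowance; taken as it is, the barrier at B3LYP-D3(BJ)/def2-SVP misses that at ωB97M-V/def2-TZVP by 2.0 kcal/mol; this step is one of the 54 steps counted.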